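`COC(=O)O[C:1]1=[CH:4][C@H:6](c2ccccc2)[N:3]=[N:2][CH2:8]1>>COC(=O)O[C:1](/[CH:4]=[CH:6]/c1ccccc1)=[CH2:8].[N:3]#[N:2]`

`O=C[C:1]1=[CH:4][C@H:6](c2ccccc2)[N:3]=[N:2][CH2:8]1>>O=C[C:1](/[CH:4]=[CH:6]/c1ccccc1)=[CH2:8].[N:3]#[N:2]`

Each of the two reactions drawn here, read from left to right, is a retro-Diels-Alder loss of dinitrogen from a 3,6-dihydropyridazine to a diene.

The two structures differ in one group, the substituent on C1: the methoxycarbonyloxy member carries a methoxycarbonyloxy group there, bound to C1 through an oxygen atom, and the formyl member carries a formyl group, bound to C1 through its carbonyl carbon. The rest of the two reactants is the same. Each reactant is a six-membered ring that holds two adjacent nitrogen atoms joined by a double bond. Going round the ring from C1, the atoms are C4, C6, N3, N2 and C8: C1 is double-bonded to C4, C6 is a stereocentre bearing a phenyl group and one hydrogen, and C8 is a methylene carbon. In both members the C6-N3 bond and the C8-N2 bond break. The N2-N3 bond rises to a triple bond, the C6-C4 and C1-C8 bonds each rise to a double bond, and the C4-C1 bond drops to a single bond. The changed group therefore sits on an atom that keeps all its neighbours, directly bonded to C8, which loses its bond to N2, and two bonds away from C6. The products are dinitrogen and an open-chain diene, in which C8 is a terminal methylene, C1 holds the group of its member, and the phenyl group on C6 stands trans to C1 across the C4-C6 double bond.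

The energies in both media rest on the geometries optimised in the gas phase; the barriers are given in electronic energy, all of them at B3LYP-D3(BJ)/def2-SVP; either member's barrier starts from the reactant at its lowest located minimum; two barriers that lie 1.0 kcal/mol or less apart count as too close to call. In the gas phase one finds a barrier of 8.6 kcal/mol for the methoxycarbonyloxy member and of 4.4 kcal/mol for the formyl member; between the two lies a gap of 4.2 kcal/mol, the formyl member being the lower. In a conductor-like polarizable continuum model of acetonitrile the barrier is 8.9 kcal/mol for the methoxycarbonyloxy member and 5.0 kcal/mol for the formyl member; the gap is 3.9 kcal/mol, and the lower barrier is the formyl member's. Going from the gas phase to the conductor-like model of acetonitrile, the barrier of the methoxycarbonyloxy member moves by +0.3 kcal/mol, that of the formyl member by +0.6 kcal/mol: the gap (the formyl member's barrier less the methoxycarbonyloxy member's) goes from -4.2 kcal/mol to -3.9 kcal/mol and so moves by 0.3 kcal/mol. Taking the counted pairs of the class together, 315 pairs of 253 reactions, a barrier's move has a median size of 1.9 kcal/mol, a gap's move one of 0.4 kcal/mol, and eight of ten gaps move by no more than 0.8 kcal/mol; where the gap is called in the gas phase, in 144 pairs, the order holds in the conductor-like model of acetonitrile in 124, turns in 1 and is too close to call in 19; the class's count takes in this pair too. With a further pair of the class in view, the estimate of the gap in the conductor-like model of acetonitrile is the gap in the gas phase, to within 0.8 kcal/mol in eight cases of ten; against a gap's 0.4 kcal/mol, a barrier's own median move is 1.9 kcal/mol: twice as much or more; none of these numbers says how accurate the continuum model is. The gap of this pair moves by 0.3 kcal/mol, which lies within the 0.8 kcal/mol that covers eight cases of ten; the formyl member has the lower barrier in the gas phase and in the conductor-like model of acetonitrile alike: the order holds.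

How often such an estimate holds was counted on some computed cases of the class; for further cases it may hold less often.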